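As drawn, `[H]/[N:9]=[CH:3]\O` holds a double bond between N9 and C3; N9 bears one hydrogen, and C3 bears one hydrogen and a hydroxyl group. Its partner `O=[CH:8][OH:7]` has a formyl carbon, C8, which carries a carbonyl oxygen, a hydrogen and the hydroxyl oxygen O7. In the product `O=[CH:8][NH:9][CH:3](O)[OH:7]` the formyl group sits on nitrogen, and C3 carries two hydroxyl groups.

Reading the two sides against each other gives the bond changes. N9-C8 forms, C3-O7 forms, and C8-O7 breaks. C3-N9, drawn double in the reactant, drops to a single bond. The hydroxyl group of the acid thus passes as a whole from C8 to C3, while N9 takes its place on C8. At the saddle point the reacting atoms N9, C8, O7 and C3 form a ring of four atoms.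

The saddle point and the minima on both sides of it were optimised at B3LYP-D3(BJ)/def2-SVP; every other level discussed below is a single point on those geometries. Two questions are open. How high is the barrier for this four-atom exchange at the level of the geometries? How much does the number move when these same structures are evaluated at the other levels?

For what comes next, energies are given in electronic energy at B3LYP-D3(BJ)/def2-SVP in the gas phase, unless something else is named, and a barrier is counted from the separated molecules. For the level of the geometries, the calculation gives a barrier of 42.5 kcal/mol in electronic energy above the separated molecules at B3LYP-D3(BJ)/def2-SVP in the gas phase.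

The levels are taken one functional after another, beginning with the same functional and basis set. Here the calculation gives a barrier of 46.0 kcal/mol in electronic energy above the separated molecules at B3LYP/def2-SVP//B3LYP-D3(BJ)/def2-SVP in the gas phase. Set against the starting value, going from B3LYP-D3(BJ)/def2-SVP to B3LYP/def2-SVP//B3LYP-D3(BJ)/def2-SVP, in electronic energy in the gas phase, raises the barrier, counted from the separated molecules, by 3.5 kcal/mol.

Next comes another functional with another basis set, for which the calculation gives a barrier of 46.3 kcal/mol in electronic energy above the separated molecules at M06-2X/def2-TZVP//B3LYP-D3(BJ)/def2-SVP in the gas phase. By the calculation, going from B3LYP-D3(BJ)/def2-SVP to M06-2X/def2-TZVP//B3LYP-D3(BJ)/def2-SVP, in electronic energy in the gas phase, raises the barrier, counted from the separated molecules, by 3.8 kcal/mol.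

For the remaining functional the calculation gives a barrier of 44.5 kcal/mol in electronic energy above the separated molecules at ωB97M-V/def2-TZVP//B3LYP-D3(BJ)/def2-SVP in the gas phase. According to the calculation, going from B3LYP-D3(BJ)/def2-SVP to ωB97M-V/def2-TZVP//B3LYP-D3(BJ)/def2-SVP, in electronic energy in the gas phase, raises the barrier, counted from the separated molecules, by 2.0 kcal/mol.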